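`C[C:3](C)=[C:8]=O.CC(=O)[C:9]#[CH:2]`

Two methyl groups sit on C3 and an acetyl group sits on C9 in the step as drawn: `C[C:3](C)=[C:8]=O.CC(=O)[C:9]#[CH:2]>>CC(=O)[C:9]1=[CH:2][C:3](C)(C)[C:8]1=O`. The step drawn here, read from left to right, is a [2+2] cycloaddition of a ketene with an alkyne to a cyclobutenone. On the left stand two separate molecules. The first is dimethylketene, a short open chain of C3, C8 and an oxygen: C3 is joined to C8 by a double bond, and C8 is joined to the oxygen by a double bond. The second is an alkyne in which C9 and C2 share a triple bond, and C2, at the end of that chain, carries one hydrogen. On the right stands a single molecule built around a ring of four carbons. C3-C2 forms and C8-C9 forms, and these two new bonds close the ring. No drawn bond is gone outright. C3-C8 drops to a single bond, and C9-C2, triple on the left, is a double bond on the right. In the product, C3 has four carbon neighbours: its two methyl carbons, C8 and C2. C8 is a ring carbonyl carbon, bonded to C3 and C9. C9 has C8, C2 and the carbonyl carbon of the acetyl group as neighbours.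

The energies are electronic, in the gas phase; one set of geometries, optimised at B3LYP-D3(BJ)/def2-SVP, serves both levels; by reaction energy is meant the difference between the separate, relaxed molecules of the two sides. For this step the calculation gives a reaction energy of -48.5 kcal/mol at B3LYP-D3(BJ)/def2-SVP and of -41.0 kcal/mol at B3LYP-D3(BJ)/def2-TZVP: a shift of +7.5 kcal/mol. Within the class, over 76 counted steps, shifts run from +5.9 kcal/mol to +8.0 kcal/mol in eight cases of ten, with a median of +7.1 kcal/mol; among those counted, this step lies inside that span. On a further step of the class, the class's rule gives its reaction energy at B3LYP-D3(BJ)/def2-TZVP as the one at B3LYP-D3(BJ)/def2-SVP plus 7.1 kcal/mol; the margin is 1.2 kcal/mol (how far the span above reaches from its median); that margin is on the change of level alone. Worked on this step, -48.5 kcal/mol plus 7.1 kcal/mol makes -41.4 kcal/mol; the value computed at B3LYP-D3(BJ)/def2-TZVP is -41.0 kcal/mol; the difference, 0.4 kcal/mol, is inside the margin.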